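The question is how high the barrier is for `[cH:4]1[cH:9]ccc([c:8]1OC(=O)Nc1ccc(Oc2ccccc2)cc1)F.[CH3:5]>>[C@@H:4]1([C:8](OC(Nc2ccc(cc2)Oc2ccccc2)=O)=C(F)C=C[CH:9]1)[CH3:5]`, and how long C4-C5 is at the transition state.

On seeing these structures, the forecaster thought of a methyl radical attacking an unsubstituted ring carbon next to the carbon that carries the carbamate oxygen. As drawn, the step is an attack of a small carbon radical at a carbon of a six-membered aromatic ring. As drawn, the carbamate oxygen stands on C8, fluorine stands on the other ring neighbour of C8, and C5 forms its new bond to C4.

The forecaster reasoned that C4 would become tetrahedral and that the ring would lose its delocalisation. It reasoned that spin would be shared over C8, C9 and the ring carbon para to C4. The forecaster expected the new sigma bond to pay for most of the lost delocalisation, and it expected a clearly exothermic step. It reasoned that a barrier should arise because the radical must disturb the ring before much bonding is gained.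

The forecaster expected small substituent effects because the methyl radical has little polar preference. It reasoned that the carbamate oxygen could offer slight stabilisation through its lone pairs, and that the acyl group should reduce that donation. The forecaster judged that the fluorine would act through a mild inductive effect. It expected the remote aryl ether and amide portion to count for even less. The forecaster concluded that the barrier should lie close to that of the plain unsubstituted ring. It reasoned that the transition state should be early, with a long C4-C5 distance.

OrbMol v2 (a neural network potential) gave both energies and geometries. Gas-phase electronic energy is meant, counted from the separate molecules.

For this addition, the calculation shows an 8.8 kcal/mol barrier. The blind forecast of 7.0 kcal/mol for the barrier proved 1.8 kcal/mol too low. Between the two sides of the step stands a -16.9 kcal/mol reaction energy between the separate, relaxed molecules of both sides. The path was traced from a single initial conformer.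

The two ring bonds at C4 are the next matter, and the optimised structures have C4-C9 at 1.39 Å at the path's start and a C8-C4 distance of 1.38 Å in the path's first minimum. The same two bonds then show C4-C9 of length 1.41 Å in the transition state and a C8-C4 distance of 1.41 Å in the transition structure. The ring finally has a C4-C9 separation of 1.50 Å at the path's end and a C8-C4 distance of 1.49 Å at the end of the path.

That leaves the new bond between the ring and the methyl carbon, with C4-C5 measuring 1.54 Å at the product end of the path and a C4-C5 distance of 2.19 Å at the saddle point. The guess of 2.28 Å for C4-C5 came out 0.09 Å too long. The potential was trained to match ωB97M-V/def2-TZVPD. A shift fitted to DFT on steps of this kind raised the energy of the separated reactants by four tenths of a kcal/mol.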